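Question: how far along its path from the two reacting molecules to the bridged product does the saddle point of this step lie, and where does it stand among the steps of its class?

At the reactant end of the path, before any bond has started to change, the two molecules are those drawn on the left: `O=c1o[cH:3][c:1](-c2ccccc2)[cH:8][cH:6]1.C[C:4]#[CH:5]>>C[C:4]1=[CH:5][C@@H:3]2OC(=O)[C@H:6]1[CH:8]=[C:1]2c1ccccc1`.

As drawn, from left to right, this step is a Diels-Alder reaction of a 2-pyrone with an alkyne.

The pyrone, `O=c1[cH:6][cH:8][c:1](-c2ccccc2)[cH:3]o1`, is a ring of five carbon atoms and one oxygen atom. Going round it from the ring oxygen, one meets C3, C1, C8, C6 and then the carbonyl carbon, which is bonded to the ring oxygen and carries the exocyclic oxygen. The diene unit of this ring runs from C3 to C6. Its end atom C3 carries one hydrogen and is bonded to the ring oxygen. Its other end atom, C6, carries one hydrogen and is bonded to the carbonyl carbon. The phenyl group sits on C1, the inner diene carbon next to C3, and C8, the inner diene carbon next to C6, carries one hydrogen.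

The alkyne, `[CH:5]#[C:4]C`, brings two reacting carbons. C4 carries the methyl group, and C5 is the terminal carbon with one hydrogen.

Two bonds form. C6-C4 forms between the diene end next to the carbonyl carbon and the alkyne carbon with the methyl group. C3-C5 forms between the diene end next to the ring oxygen and the alkyne carbon with the hydrogen. Inside the diene unit, C8-C1 rises to a double bond, while C6-C8 and C1-C3 each drop to a single bond. C4-C5 goes from a triple bond to a double bond. No bond breaks as drawn, and the ring oxygen and the carbonyl carbon keep their links to each other and to C3 and C6.

The product is `C[C:4]1=[CH:5][C@@H:3]2OC(=O)[C@H:6]1[CH:8]=[C:1]2c1ccccc1`. In it, C3 and C6 are the bridgeheads, and three bridges of two atoms each join them: C5 and C4, C1 and C8, and the ring oxygen with the carbonyl carbon. The phenyl group stands on the double bond between C1 and C8, and the methyl group stands on the double bond between C4 and C5.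

Counted from the complex of the two partners, the energies are electronic, at B3LYP-D3(BJ)/def2-SVP in the gas phase; how far a bond has come is measured by the share made of its change in Wiberg bond order from end to end of the path.

24.4 kcal/mol is the barrier, -32.1 kcal/mol the reaction energy.

The saddle point has C6-C4 at 2.44 Å (bond order 0.24) and C3-C5 at 2.05 Å (bond order 0.43).

On the mean the two forming bonds have come 34% of their way at the saddle point; the 157 steps of its class computed alike show a median of 33%, eight of ten between 31% and 35%: this step lies at the upper edge of that span, within a point of its end.

Cut in two at their median reaction energy, -31.9 kcal/mol, these steps part so: the more downhill half has its saddle points at a median of 32%, the other half at 34%: in this class the bonds have come less far at the saddle points of the more downhill steps; this step is of the more downhill half.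

From class to class: of the 154 classes computed alike, the third whose median reaction energies are the most downhill (-108.0 kcal/mol to -35.0 kcal/mol) has its classes' saddle points at a median of 26%, the middle third 39%, the third at the uphill end (-10.0 kcal/mol to +38.3 kcal/mol) 51%; this step's class, at -31.9 kcal/mol, is of the middle third; for related steps textbooks know this direction, the more downhill the earlier the saddle point, as the Hammond postulate.

Within 2 points of the median of this step's class: there lie eight of ten or more of its steps, and so much a next step of the class has to allow for; less far the more downhill that next step is.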